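The molecule `COC/[N:4]=[C:7](\C)[O:2][C:8](C)=O` carries a methoxymethyl group on N4, a methyl group on C7 and an acetyl group on O2, with C8 as the acetyl carbon. A methylene carbon stands between N4 and the oxygen of the methoxy unit. The second member, `C[C:8](=O)[O:2]/[C:7](C)=[N:4]/C1CCC1`, has a cyclobutyl group on N4 and is otherwise the same. The cyclobutyl group is a ring of four carbon atoms. The methoxymethyl step is drawn as `COC/[N:4]=[C:7](\C)[O:2][C:8](C)=O>>COC[N:4]([C:7](C)=[O:2])[C:8](C)=O`. N4-C8 forms and O2-C8 breaks in the same step, while C7-O2 rises to a double bond and C7-N4 drops to a single bond. The group that varies thus sits directly on N4, an atom that gains a bond.

The forecaster reasoned that this group would act mainly by tuning the nucleophilicity of the nitrogen. It expected the cyclobutyl group to push electron density toward N4 and make attack on C8 easier. The forecaster reasoned that the oxygen of the methoxymethyl group would withdraw density and make bond formation to C8 harder. It also reasoned that the nitrogen lone pair would stabilise that reactant by donating into the neighbouring carbon-oxygen bond, and that this stabilisation would be lost at the transition state. The forecaster concluded that the cyclobutyl member would have the lower barrier, and it guessed a size for the gap.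

Unless something else is named, an energy here is an electronic energy at ωB97M-V/def2-TZVP on geometries from B3LYP-D3(BJ)/def2-SVP in the gas phase, and a barrier is counted from the reactant at its lowest located minimum. The blind forecast that the cyclobutyl member would have the lower barrier does not hold: the barrier in electronic energy above the reactant at its lowest located minimum at ωB97M-V/def2-TZVP//B3LYP-D3(BJ)/def2-SVP in the gas phase for the methoxymethyl member, 18.2 kcal/mol, is lower than that for the cyclobutyl member, 19.4 kcal/mol. On the size of the gap, the blind forecast of 2.0 kcal/mol for the gap by which the cyclobutyl member would lie below the other, both barriers taken in electronic energy above the reactant at its lowest located minimum at ωB97M-V/def2-TZVP//B3LYP-D3(BJ)/def2-SVP in the gas phase, came out 3.2 kcal/mol too large. Set side by side, the barrier in electronic energy above the reactant at its lowest located minimum at ωB97M-V/def2-TZVP//B3LYP-D3(BJ)/def2-SVP in the gas phase of the cyclobutyl member lies 1.2 kcal/mol above that of the methoxymethyl member.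

By bond order is meant the Wiberg bond order in the IAO basis, at B3LYP-D3(BJ)/def2-SVP. The varied group stands on an atom of the forming bond. The bond to ask about next is N4-C8, and then O2-C8, the bond that breaks. The two members are about the same in the N4-C8 distance, the O2-C8 distance and the share of its change in bond order that N4-C8 has made, all at the transition state. For the breaking bond taken by its bond order, O2-C8 stands at 45% of its change in bond order at the transition state of the methoxymethyl member, and O2-C8 stands at 50% of its change in bond order at the transition state of the cyclobutyl member. On the position along the path, the transition state is central in both members.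

Each step ends with two acetyl groups on N4, in `COCN(C(C)=O)C(C)=O` and in `CC(=O)N(C(C)=O)C1CCC1`. Between these two ends, the reaction energy in electronic energy between the separate, relaxed molecules of the two sides at ωB97M-V/def2-TZVP//B3LYP-D3(BJ)/def2-SVP in the gas phase for the methoxymethyl member, -17.6 kcal/mol, is lower than that for the cyclobutyl member, -12.9 kcal/mol. Returning to the barriers, the barrier in electronic energy above the reactant at its lowest located minimum at B3LYP-D3(BJ)/def2-SVP in the gas phase for the cyclobutyl member, 17.7 kcal/mol, is higher than that for the methoxymethyl member, 16.4 kcal/mol.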